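The bonds to be made and changed are read from the labelled reaction `CC(=O)OC[C:9](COC(C)=O)=[C:4]=O.C[C:7]#[CH:8]>>CC(=O)OC[C:9]1(COC(C)=O)[C:4](=O)[C:7](C)=[CH:8]1`. As drawn, from left to right, this step is a [2+2] cycloaddition of a ketene with an alkyne to a cyclobutenone. Two bonds form, C9-C8 and C4-C7, and each joins a carbon of one molecule to a carbon of the other. Two bonds of the starting molecules change as well: C9-C4, the carbon-carbon double bond of the ketene, drops to a single bond, and C7-C8, the triple bond of the alkyne, drops to a double bond. No atom leaves either molecule, and no hydrogen changes its place. The ketene `CC(=O)OC[C:9](=[C:4]=O)COC(C)=O` has a chain of three atoms, C9, C4 and oxygen, with a double bond between each pair of neighbours. C4 is bonded to C9 and to that oxygen and bears nothing else. C9 bears two identical acetoxymethyl groups, each a methylene carbon joined through oxygen to an acetyl group; neither ester group has a bond among those that change. The alkyne `[CH:8]#[C:7]C`, propyne, has two different ends: C7 bears a methyl group and C8 bears a hydrogen. The labels fix the orientation as drawn, with the hydrogen-bearing C8 bonded to C9 and the methyl-bearing C7 bonded to C4. What is new in the product `CC(=O)OC[C:9]1(COC(C)=O)[CH:8]=[C:7](C)[C:4]1=O` is a four-membered ring of four carbons, C9, C4, C7 and C8. In it C4 is a ketone carbon, C9 is a quaternary carbon that bears both acetoxymethyl groups, C7 bears the methyl group, and C8 bears the hydrogen. B3LYP-D3(BJ)/def2-SVP for energies, geometries and harmonic frequencies alike, ideal gases at 298.15 K and 1 atm each; in this class two molecules meet at the saddle point, and barriers count from the separated molecules. From electronic to Gibbs free energy a barrier adds three changes: zero-point energy, thermal enthalpy, and entropy times minus the temperature. A correction of +13.1 kcal/mol leads from 21.1 kcal/mol in electronic energy to 34.2 kcal/mol in free energy. Two molecules become one unit at the saddle point, so free motion turns into vibration: the entropy term alone comes to +13.1 kcal/mol. 70 reactions counted for the class: a median correction of +11.9 kcal/mol, four in five between +10.2 kcal/mol and +13.6 kcal/mol; here it lies inside that range. A margin of 1.7 kcal/mol around the electronic barrier plus 11.9 kcal/mol took in at least four in five of these reactions: keep it for a further reaction. 21.1 kcal/mol plus 11.9 kcal/mol makes 33.0 kcal/mol; computed: 34.2 kcal/mol; the gap, 1.2 kcal/mol, lies inside the margin.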